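`C/[N+:9]([CH2-:2])=[CH:7]/C#N.C[CH:8]=[CH2:6]>>C[N:9]1[CH2:2][C@@H:8](C)[CH2:6][C@@H:7]1C#N`

`C/[N+:9]([CH2-:2])=[CH:7]/C#N.CC(=O)O[CH:8]=[CH2:6]>>CC(=O)O[C@H:8]1[CH2:2][N:9](C)[C@H:7](C#N)[CH2:6]1`

As drawn, from left to right, either reaction is a 1,3-dipolar cycloaddition of an azomethine ylide to an alkene.

Both reactions use the same ylide. Its nitrogen, N9, carries a positive charge and a methyl group; it is bonded to C2, a methylene carbon with the negative charge, and by a double bond to C7, which bears the cyano group. The alkene partner has C6 as its unsubstituted methylene end and C8 as its substituted end: it is propene in the methyl member and vinyl acetate in the acetoxy member. In both members two bonds form, C7-C6 and C2-C8, and no bond breaks outright. C6-C8 drops to a single bond. The double bond at N9 ends up single as well, and the formal charges of the ylide are gone. The one group that changes is the one on C8: a methyl group in the methyl member, and an acetoxy group, bonded through its oxygen, in the acetoxy member. C8 takes on the new bond C2-C8, which puts this group directly on a reacting atom. Each product is a pyrrolidine, a saturated five-membered ring holding one nitrogen. Around that ring, the methyl group stays on N9, the cyano group stays on C7, and the varied group stays on C8, with C2 and C6 as the two ring methylenes.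

A barrier means, for both members, the height above the separated molecules; no lower barrier is named where the two lie within 1.0 kcal/mol; no structure is optimised anew for either level: the geometries are those of B3LYP-D3(BJ)/def2-SVP; every barrier below is an electronic energy in the gas phase. Each member's transition state is the endo one; the exo paths are not compared here.

At M06-2X/def2-TZVP, the methyl member has a barrier of 4.8 kcal/mol and the acetoxy member one of 2.8 kcal/mol; the acetoxy member's is the lower by 2.0 kcal/mol.

The methyl member's barrier stands at 4.7 kcal/mol and the acetoxy member's at 2.5 kcal/mol at ωB97M-V/def2-TZVP: the two lie 2.2 kcal/mol apart, and the acetoxy member has the lower barrier.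

From M06-2X/def2-TZVP to ωB97M-V/def2-TZVP the methyl member's barrier moves by -0.1 kcal/mol and the acetoxy member's by -0.3 kcal/mol; taken as the acetoxy member's barrier less the methyl member's, the gap is -2.0 kcal/mol at M06-2X/def2-TZVP and -2.2 kcal/mol at ωB97M-V/def2-TZVP, a move of 0.2 kcal/mol.

Across 93 counted pairs of 110 reactions in this class, the same change of level moves a barrier by 0.2 kcal/mol in the median and a pair's gap by 0.2 kcal/mol, sizes without sign; eight of ten gaps move by 0.4 kcal/mol or less; among the 60 pairs with a called gap at M06-2X/def2-TZVP the order is the same at ωB97M-V/def2-TZVP for 56, the other way round for none and too close to call for 4; this pair is among those counted.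

Where a further pair of the class comes in, take the gap at M06-2X/def2-TZVP as the estimate of the gap at ωB97M-V/def2-TZVP, usually to within 0.4 kcal/mol; the barriers themselves move no further in this class: 0.2 kcal/mol in the median against 0.2 kcal/mol; how true either level is lies outside these numbers.

This pair's gap moves by 0.2 kcal/mol, within the 0.4 kcal/mol that eight of ten keep; and the order stands: the lower barrier is the acetoxy member's at M06-2X/def2-TZVP and at ωB97M-V/def2-TZVP.

How often such an estimate holds was counted on some computed cases of the class; for further cases it may hold less often.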